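The bonds that form and break in this step all lie around a single rhodium centre: `[RhH:3]<-1(<-[P](C2CCCCC2)(C2CCCCC2)C2CCCCC2)(<-[C-:4]#[O+])(<-[CH2:1]=[CH:5]1CN(C1NCCN=1)c1c(Cl)cccc1Cl)<-[C-]#[O+]>>[Rh:3](<-[C-:4]#[O+])(<-[C-]#[O+])(<-[P](C1CCCCC1)(C1CCCCC1)C1CCCCC1)[C@@H:5](CN(C1NCCN=1)c1c(Cl)cccc1Cl)[CH3:1]`. By the drawing, C1-H3 forms, and Rh3-H3 and Rh3-C1 break. In kind, the step is an insertion of an alkene into a rhodium-hydrogen bond that gives the branched alkyl. The drawing places the hydrogen H3 and the side-on alkene C1-C5 together on the metal. At the start Rh3 bears tricyclohexylphosphine and two carbon monoxide ligands, and C4 is the carbon of one of those carbonyl ligands. The coordinates and energies were produced by OrbMol v2, a neural network potential. One arrangement of the ligands was computed.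

The alkene carbon C5 carries the side chain: a methylene group leads to a nitrogen, and that nitrogen bears an aryl ring with chlorines on both sides of the attachment point, along with a ring holding further nitrogens. C1 is the terminal methylene of the alkene, and in the product it is a methyl group, with C5 attached to Rh3. The alkene starts turned across the bond from Rh3 to H3 and must line up on the way.

The drawing gives only the two end points and leaves several questions about the path between them. How far has the hydrogen travelled at the transition state? Rh3-H3 passes from 1.56 Å at the outset to 1.62 Å at the top. At the top C1-H3 is 1.62 Å, at the finish 1.09 Å. What shape does the moving hydrogen take up between the metal and the carbon? The angle Rh3-H3-C1 is 88° at the top, and the angle C5-Rh3-H3 is 78° at the top. How firmly do the alkene carbons remain on the metal at that point? At the top Rh3-C1 comes to 2.24 Å, and Rh3-C5 is 2.14 Å at the top. What becomes of the link between the alkene carbons? C5-C1 is 1.40 Å at the outset, 1.43 Å at the top and 1.53 Å at the finish. Does the Rh3-C4 bond stay in place? At the outset Rh3-C4 is 1.93 Å, at the top 1.96 Å.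

The figures for the climb and the overall change follow. OrbMol v2 approximates ωB97M-V/def2-TZVPD, and a small network trained at that level on like steps corrected the electronic energies. These figures all share a single reference. Counting starts at the starting minimum, with gas-phase electronic energy. The step requires a climb of 14.0 kcal/mol to the saddle point. The path was traced from a single starting conformer. Does the alkyl lie downhill of the hydride? Counted from the start, the final form is 5.2 kcal/mol lower. The same profile gives 19.2 kcal/mol for the reverse step. Zero-point energy is left out of the electronic energies, while a hydrogen moves in this step.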